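Anyone handed this step blind has the drawing, the list of bonds that change and the name of the method, and nothing else: no energy, no length and no bond order from the calculation. The drawing is this: `O=[C:4]1[CH2:8][C@:3](c2ccncc2)(C(F)(F)F)[O:9]1>>O=[C:4]=[CH2:8].FC(F)(F)[C:3](c1ccncc1)=[O:9]`. The step drawn here, read from left to right, is a [2+2] cycloreversion of a beta-lactone to a ketene and a carbonyl compound.

Read the left side as you would read any starting material. The lactone is a four-membered ring. Going round it, we meet the carbonyl carbon C4, the methylene carbon C8, the quaternary carbon C3 and the ring oxygen O9. C3 carries a pyridyl ring and a trifluoromethyl group. On the right, C4 and C8 remain joined as ketene, while C3 and O9 remain joined as a ketone that keeps both groups. C8-C3 breaks and O9-C4 breaks. C8-C4 rises to a double bond, and C3-O9 rises to a double bond.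

From the drawing alone, the forecaster reasoned that the groups on C3 would decide how the two breaking bonds behave. It reasoned that an early break of C8-C3 would leave positive charge on C3 beside the trifluoromethyl group, and that this would be unfavourable. It argued that an early break of O9-C4 would suit the molecule better. The negative charge on O9 should be stabilised by the two groups on C3, and the positive charge on C4 should spread into the carbonyl. The forecaster concluded that O9-C4 would be the more stretched of the two at the transition state, with C8-C3 somewhat shorter.

On the height of the climb, the forecaster thought that poor orbital overlap would make this kind of fragmentation costly. It also thought that the products would be high in energy. It expected the opening of the ring and the polarization from the trifluoromethyl group to lower the barrier somewhat. It judged that the reaction would stay strongly uphill, with both bonds lengthened but not yet severed at the top. The forecaster concluded with one figure for the barrier and one for each breaking bond, and it concluded that the transition state would be central.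

Now to the calculation. What follows is enthalpy at PBE0-D3(BJ)/def2-TZVP on geometries from B3LYP-D3(BJ)/def2-SVP in the gas phase wherever nothing else is named, with each barrier counted from the minimum at the reactant end of the path. Over the whole step, the calculation has a reaction energy of 29.9 kcal/mol in enthalpy between the minima at the two ends of the path at PBE0-D3(BJ)/def2-TZVP//B3LYP-D3(BJ)/def2-SVP in the gas phase. The top of the climb comes out with a barrier in enthalpy above the minimum at the reactant end of the path at PBE0-D3(BJ)/def2-TZVP//B3LYP-D3(BJ)/def2-SVP in the gas phase that comes to 54.6 kcal/mol. The blind forecast of 42.0 kcal/mol for the barrier in enthalpy above the minimum at the reactant end of the path at PBE0-D3(BJ)/def2-TZVP//B3LYP-D3(BJ)/def2-SVP in the gas phase was 12.6 kcal/mol too low.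

The structure at the top has a single imaginary frequency of 566i cm-1. The path runs in one stage. Of the stretching of the two breaking bonds in the imaginary mode, C8-C3 makes up 42%.

Take the carbon-carbon ring bond: the lactone has C8-C3 at 1.55 Å at the reactant end of the path, and the path goes through C8-C3 at 2.12 Å at the transition state. The forecast of 1.92 Å for C8-C3 was 0.20 Å too short. Take the carbon-oxygen ring bond in the same way: the lactone has O9-C4 at 1.38 Å at the reactant end of the path, and the path goes through O9-C4 at 1.92 Å at the transition state. The forecast of 2.10 Å for O9-C4 was 0.18 Å too long.

Lengths are one measure, and bond orders are another. Charges are IAO charges and bond orders are Wiberg bond orders in the IAO basis, at B3LYP-D3(BJ)/def2-SVP. The two breaking bonds show a bond order of 0.40 for C8-C3 at the transition state and a bond order of 0.34 for O9-C4. The bond order of C8-C3 at the transition state, 0.40, is larger than that of O9-C4, 0.34. On the other side of the change stand a bond order of 1.33 for C8-C4 at the transition state and a bond order of 1.35 for C3-O9. The evenness of the whole motion is caught in a synchronicity of 0.94 at the transition state. C8-C3 has made 60% of its change in bond order at the transition state, and O9-C4 has made 67% of its change in bond order. On average the two breaking bonds stand at 63% of their change in bond order. As to where the top sits on the path, the blind forecast that the transition state would be central does not hold: this is a late transition state.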